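What can be read off the drawings alone? In `C[Si](C)(C)[N:5]=[N+:3]=[N-:8].[CH:1]#[CH:7]>>C[Si](C)(C)[n:5]1[n:3][n:8][cH:7][cH:1]1` a trimethylsilyl group sits on N5, one of the two nitrogen atoms that take on a new bond. In `FC(F)(F)c1ccc([N:5]=[N+:3]=[N-:8])cc1.[CH:1]#[CH:7]>>FC(F)(F)c1ccc(-[n:5]2[n:3][n:8][cH:7][cH:1]2)cc1` the same position carries a 4-(trifluoromethyl)phenyl group. Everything else is shared: N5-C1 forms, N8-C7 forms, and the reacting atoms make a ring of five atoms at the transition state. The partner `C#C` bears only hydrogen at both ends. The change therefore stands directly on a reacting atom.

What would one make of that without numbers? The forecaster reasoned that the aryl ring is conjugated with the azide and that bending the azide toward the alkyne would partly undo this at a price. It thought that any benefit from the ring's pull on the electrons would be roughly offset by that loss. The forecaster argued that the silyl azide has no such conjugation to give up, that silicon should make the dipole more nucleophilic, and that this azide should bend more readily. The forecaster expected the silyl member to have the lower barrier, by a moderate margin.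

What has to be fixed before any energy is named? The convention: barriers are counted from the separated molecules; unless something else is named they are given in electronic energy, in the gas phase, at ωB97M-V/def2-TZVP//B3LYP-D3(BJ)/def2-SVP. On the order of the two barriers, the blind forecast that the trimethylsilyl member would have the lower barrier does not hold: the barrier in electronic energy above the separated molecules at ωB97M-V/def2-TZVP//B3LYP-D3(BJ)/def2-SVP in the gas phase for the trimethylsilyl member, 21.3 kcal/mol, is higher than that for the 4-(trifluoromethyl)phenyl member, 19.5 kcal/mol. Put as a difference, the barrier in electronic energy above the separated molecules at ωB97M-V/def2-TZVP//B3LYP-D3(BJ)/def2-SVP in the gas phase of the trimethylsilyl member lies 1.8 kcal/mol above that of the 4-(trifluoromethyl)phenyl member. The blind forecast of 2.0 kcal/mol for the gap by which the trimethylsilyl member would lie below the other, both barriers taken in electronic energy above the separated molecules at ωB97M-V/def2-TZVP//B3LYP-D3(BJ)/def2-SVP in the gas phase, came out 3.8 kcal/mol too large.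

How far have the bonds come at each saddle point? For that question, bond orders are Wiberg bond orders in the IAO basis, at B3LYP-D3(BJ)/def2-SVP. In the silyl case N5-C1 and N8-C7 are about equally far along at the transition state of the trimethylsilyl member, with a synchronicity of 0.99 at the transition state of the trimethylsilyl member. In the aryl case N8-C7 and N5-C1 are about equally far along at the transition state of the 4-(trifluoromethyl)phenyl member, with a synchronicity of 0.94 at the transition state of the 4-(trifluoromethyl)phenyl member. Set side by side, the two members are about the same in the mean share of their change in bond order that the two forming bonds have made, the share of its change in bond order that N5-C1 has made and the share of its change in bond order that N8-C7 has made, all at the transition state. As for the place along the path, the transition state is early in both members.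

Where does each step end? In the calculation, the reaction energy in electronic energy between the separate, relaxed molecules of the two sides at ωB97M-V/def2-TZVP//B3LYP-D3(BJ)/def2-SVP in the gas phase for the 4-(trifluoromethyl)phenyl member, -72.2 kcal/mol, is lower than that for the trimethylsilyl member, -68.7 kcal/mol.

Which order does the geometry's own method give? There, the barrier in electronic energy above the separated molecules at B3LYP-D3(BJ)/def2-SVP in the gas phase for the trimethylsilyl member, 16.0 kcal/mol, is higher than that for the 4-(trifluoromethyl)phenyl member, 13.5 kcal/mol.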